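The first thought on seeing the structures goes to what is joined to what in the reaction `N[O:8]/[CH:4]=[C:6](/N)[C:3](N)=O>>N[O:8][C:3](N)=O.N[C:6]#[CH:4]`. In the reactant, O8 is bonded to C4 and bears an amino group. C4 is double-bonded to C6, and C6 bears a second amino group and the amide carbon C3. In the products, O8 is bonded to C3, while C4 and C6 are joined by a triple bond and the amino group stays on C6. The C3-O8 bond forms, and the C3-C6 and C4-O8 bonds break. The reacting atoms C3, C6, C4 and O8 make up a ring of four atoms at the transition state.

The forecaster reasoned that a shift of C3 through so tight a ring would be intrinsically costly. It reasoned that the orbital overlap along the path would be poor. The forecaster thought that two bonds would have to be partly broken and partly made at the same moment. It expected the amide group to help somewhat, since the carbonyl carbon could accept electron density from O8 as the new bond formed. The forecaster assumed that the amino group on C6 would make it easier to release C3. It thought that the amino group on O8 would make the oxygen a weaker nucleophile, and it expected this to work against the shift. The forecaster concluded that the tight four-centre geometry would set the barrier.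

The same reasoning should also fix the geometry of the saddle point. The forecaster expected the breaking C3-C6 bond to be clearly stretched there, and it expected the forming C3-O8 bond to be a little shorter than C3-C6. It reasoned that the attack of O8 on the carbonyl carbon would be advanced while the carbon-carbon bond would still be partly intact. The forecaster judged that both bonds would be about evenly made and broken, and it concluded that the transition state should sit in the middle of the path.

The calculation locates a saddle point with a single imaginary frequency of 710i cm-1, and along the path the bonds change in one stage. As for the energies, unless something else is named, an energy here is an electronic energy at B3LYP-D3(BJ)/def2-SVP in the gas phase, and a barrier is counted from the minimum at the reactant end of the path. The climb from the reactant comes out as a barrier of 88.3 kcal/mol in electronic energy above the minimum at the reactant end of the path at B3LYP-D3(BJ)/def2-SVP in the gas phase. The blind forecast of 52.0 kcal/mol for the barrier in electronic energy above the minimum at the reactant end of the path at B3LYP-D3(BJ)/def2-SVP in the gas phase came out 36.3 kcal/mol too low. For the step as a whole, the calculation adds a reaction energy in electronic energy between the minima at the two ends of the path at B3LYP-D3(BJ)/def2-SVP in the gas phase that comes to 24.6 kcal/mol.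

The geometry comes next, beginning with the carbon-carbon bond that holds the amide group. The optimised path runs from C3-C6 at 1.52 Å at the reactant end of the path to C3-C6 at 1.98 Å at the transition state. For this bond, the forecast of 2.05 Å for C3-C6 came out 0.07 Å too long, which counts as a hit. The new bond to oxygen appears with C3-O8 at 1.67 Å and ends with C3-O8 at 1.38 Å at the product end of the path. The blind forecast of 1.95 Å for C3-O8 at the transition state came out 0.28 Å too long. The remaining bond of the ring spans C4-O8 at 1.37 Å at the reactant end of the path and then C4-O8 at 1.93 Å at the transition state.

The electronic picture of the same structure needs one convention: by bond order is meant the Wiberg bond order in the IAO basis, by charge the IAO charge. The bond that forms appears as C3-O8 with a bond order of 0.57 at the transition state, and the bond joining the two former alkene carbons appears as C6-C4 with a bond order of 2.07. Of the two bonds that break, the bond order of C3-C6 at the transition state, 0.38, and that of C4-O8, 0.36, are about the same. The charges are best read atom by atom, each beside its starting value. At the amide carbon the pair is a charge of 0.42 e on C3 at the reactant end of the path and a charge of 0.55 e on C3 at the transition state. At the carbon that loses the oxygen the pair is a charge of -0.06 e on C4 at the reactant end of the path and a charge of -0.18 e on C4 at the transition state.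

The motion along the reaction coordinate is shared among the bonds of the ring. Of the stretching of the three forming and breaking bonds in the imaginary mode, C3-C6 makes up 54%. Of the stretching of the three forming and breaking bonds in the imaginary mode, C4-O8 makes up 30%, and of the stretching of the three forming and breaking bonds in the imaginary mode, C3-O8 makes up 16%.

How far along the path does this structure stand? C3-O8 has made 57% of its change in bond order at the transition state, and C3-C6 has made 60% of its change in bond order. C4-O8 has made 65% of its change in bond order. The calculation also assigns a synchronicity of 0.97 at the transition state. On average the three forming and breaking bonds stand at 61% of their change in bond order at the transition state. The blind forecast that the transition state would be central does not hold: the saddle point is late.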